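The atom labels in `O=C(C(F)(F)F)[C:6]#[N+:7][S-:5].CC[C:2]#[C:4]C(=O)OC>>CC[c:2]1[s:5][n:7][c:6](C(=O)C(F)(F)F)[c:4]1C(=O)OC` name every bond that has to be made or changed. The step drawn here, read from left to right, is a 1,3-dipolar cycloaddition of a nitrile sulfide to an alkyne.

Two bonds have to be made: C6-C4 and S5-C2. Two triple bonds have to give up their triple character: C6-N7 in the nitrile sulfide and C4-C2 in the alkyne. Neither of those two breaks; each stays on as a ring bond in the product.

Start with the nitrile sulfide, `O=C([C:6]#[N+:7][S-:5])C(F)(F)F`. Its reacting chain runs through C6, N7 and S5. C6 is triple-bonded to N7, which carries the formal plus charge, and N7 is bonded to S5, which carries the formal minus charge. The two ends of this chain, C6 and S5, are the atoms that take up new bonds. C6 bears one substituent, a trifluoroacetyl group: a ketone carbonyl whose other side holds a trifluoromethyl group. S5 bears nothing beyond N7.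

The other molecule, `CC[C:2]#[C:4]C(=O)OC`, is an internal alkyne with no hydrogen on either alkyne carbon. C2 bears an ethyl group. C4 bears a methyl ester group, attached through the ester carbonyl carbon. As drawn, C6 with its trifluoroacetyl group joins C4 with its ester group, and S5 joins C2 with its ethyl group.

What is new in the product, `CC[c:2]1[s:5][n:7][c:6](C(=O)C(F)(F)F)[c:4]1C(=O)OC`, is a five-membered ring of S5, N7, C6, C4 and C2, with sulfur and nitrogen side by side. The formal charges of the nitrile sulfide are gone as drawn.

Barriers from the separated molecules, in electronic energy, in the gas phase, on geometries optimised at B3LYP-D3(BJ)/def2-SVP. Between M06-2X/def2-TZVP and ωB97M-V/def2-TZVP this step's barrier moves by -1.7 kcal/mol: from 7.9 kcal/mol to 6.2 kcal/mol. The 322 steps of its class computed alike show -1.8 kcal/mol in the median for that change, eight of ten between -2.5 kcal/mol and -1.2 kcal/mol: this step lies inside that span. What to allow for on a next step of this class computed alike: 0.7 kcal/mol around the barrier at M06-2X/def2-TZVP with the class's median added, as in eight of ten or more of these steps. For this step the sum is 6.1 kcal/mol and the barrier at ωB97M-V/def2-TZVP 6.2 kcal/mol: 0.1 kcal/mol apart, within the allowance; with nothing added the two barriers lie 1.7 kcal/mol apart; this step is one of the 322 steps counted.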